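Bromo member: `C1CC1/[CH:6]=[S+:7]/[O-:3].C[C:5]#[C:1]Br>>C[C:5]1=[C:1](Br)[C@@H:6](C2CC2)[S:7][O:3]1`

3-furyl member: `C1CC1/[CH:6]=[S+:7]/[O-:3].C[C:5]#[C:1]c1ccoc1>>C[C:5]1=[C:1](c2ccoc2)[C@@H:6](C2CC2)[S:7][O:3]1`

Read from left to right, both reactions drawn here are of one class: each is a 1,3-dipolar cycloaddition of a sulfine (a thiocarbonyl oxide) to an alkyne.

The single change: the bromo member has a bromine atom on C1 of the alkyne, and the 3-furyl member has a 3-furyl group there, a furan ring bonded to C1 through a ring carbon one atom removed from the ring oxygen. Everything else in the two drawings is identical. The sulfine is the same molecule in both: C6 carries a cyclopropyl group and one hydrogen and is double-bonded to S7, and S7 carries O3, with a formal plus charge on S7 and a formal minus charge on O3. In the alkyne, C5 carries a methyl group and is triple-bonded to C1. In both members two bonds form, C6-C1 and O3-C5. C6-S7 drops to a single bond, the C1-C5 triple bond becomes a double bond, and no bond breaks as drawn. The changed group stands directly on C1, an atom that gains a bond. Each product is a neutral five-membered ring of O3, C5, C1, C6 and S7, with S7 bonded to O3. In that ring, C5 keeps the methyl group, C1 keeps the bromine atom or the 3-furyl group, and C6 keeps the cyclopropyl group.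

No structure is optimised anew in the solvent model: the geometries are the gas-phase ones; a barrier means, for both members, the height above the separated molecules; gaps of 1.0 kcal/mol or less are left uncalled; all barriers here are electronic energies from one level, B3LYP-D3(BJ)/def2-SVP. In the gas phase the calculation gives 10.5 kcal/mol for the bromo member and 12.0 kcal/mol for the 3-furyl member, a gap of 1.5 kcal/mol with the bromo member as the lower. The barriers in a conductor-like polarizable continuum model of toluene are 12.5 kcal/mol for the bromo member and 14.2 kcal/mol for the 3-furyl member; the gap is 1.7 kcal/mol, and the lower barrier is the bromo member's. From the gas phase to the conductor-like model of toluene the bromo member's barrier moves by +2.0 kcal/mol and the 3-furyl member's by +2.2 kcal/mol; the gap between the two, counted as the 3-furyl member's barrier less the bromo member's, changes from +1.5 kcal/mol to +1.7 kcal/mol, by 0.2 kcal/mol. For the 562 pairs counted in this class, which 457 reactions make up, by size, the median move is 1.6 kcal/mol for a barrier and 0.2 kcal/mol for a gap, and eight gaps of ten move by 0.5 kcal/mol or less; the order that is called in the gas phase, in 276 pairs, stands in the conductor-like model of toluene in 243, is turned round in none and is too close to call in 33; this pair is among those counted. For a further pair of this class, the gap in the conductor-like model of toluene is estimated as the gap in the gas phase, plus or minus 0.5 kcal/mol in eight cases of ten; a single barrier is another matter: its median move, 1.6 kcal/mol, is at least twice the gap's, 0.2 kcal/mol; what is counted is what the change of medium does to a pair's gap, not the error of the continuum model. The gap of this pair moves by 0.2 kcal/mol, which lies within the 0.5 kcal/mol that covers eight cases of ten; the bromo member has the lower barrier in the gas phase and in the conductor-like model of toluene alike: the order holds.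

How often such an estimate holds was counted on some computed cases of the class; for further cases it may hold less often.

The def2-SVP basis is too small for the bonds of oxidised sulfur. B3LYP-D3(BJ)/def2-SVP puts the gas-phase barriers too low: on the same geometries ωB97M-V/def2-TZVP gives 20.3 kcal/mol for the bromo member and 22.0 kcal/mol for the 3-furyl member.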